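Start with what the drawing shows, and take nothing else on trust. To fix the names, partner A is `[CH2-:8]/[N+:2](C)=[CH:9]/C#N`, which bears N2, C8 and C9, and partner B is `[CH2:1]=[CH:3]C(N)=O`, which bears C1 and C3. In partner A the nitrogen N2 carries a formal positive charge and a methyl group; on one side of it stands the methylene end C8 with a formal negative charge, on the other side C9, which bears a cyano group. In partner B the carbon C3 bears the primary amide group, while C1 is an unsubstituted methylene end. The product `C[N:2]1[CH2:8][C@H:3](C(N)=O)[CH2:1][C@@H:9]1C#N` is a five-membered ring. To reach it, C9-C1 forms and C8-C3 forms. So the carbon with the cyano group joins the free end of the alkene, and the methylene end of partner A joins the carbon that carries the amide.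

What has to be known next? How close have the two pairs of carbons come at the saddle point, and are the two distances alike? In the endo transition state, with the amide carbonyl group s-cis to the reacting double bond beside it, C8-C3 at the transition state, 2.49 Å, is longer than C9-C1, 2.32 Å. For scale, the finished ring has C9-C1 at 1.56 Å at the product end of the path and C8-C3 at 1.58 Å.

A distance alone says nothing about how much bonding there is. Here bond orders are Wiberg bond orders in the IAO basis and charges are IAO charges, at B3LYP-D3(BJ)/def2-SVP. The optimised saddle point shows a bond order of 0.30 for C9-C1 at the transition state and a bond order of 0.22 for C8-C3. How does that stand against the whole change to be made? By the computed count, the two forming bonds have made 23% of their change in bond order on average, and this is an early transition state. Does the path pause anywhere between the two closures? According to the calculation, along the path the bonds change in one stage.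

Which partner hands over electrons? The orbital energies give one reading: the gap from the HOMO of partner B to the LUMO of partner A at B3LYP-D3(BJ)/def2-SVP, 5.5 eV, is larger than the gap from the HOMO of partner A to the LUMO of partner B at B3LYP-D3(BJ)/def2-SVP, 4.2 eV. The charges give another: partner A has given up 0.16 e of charge at the transition state.

Now for energies, and a convention is needed: unless something else is named, an energy here is an electronic energy at ωB97M-V/def2-TZVP on geometries from B3LYP-D3(BJ)/def2-SVP in the gas phase, and a barrier is counted from the separated molecules. What does it cost to bend each partner into the shape it has at the saddle point? As computed, the electronic distortion energy of partner B at B3LYP-D3(BJ)/def2-SVP in the gas phase, 4.7 kcal/mol, is smaller than that of partner A, 7.2 kcal/mol. What do the bent partners get back from each other? The calculation finds an electronic interaction energy of -20.3 kcal/mol between the two distorted partners at the transition state at B3LYP-D3(BJ)/def2-SVP in the gas phase.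

How high is the barrier, then? The single-point energy on that geometry yields a -5.2 kcal/mol barrier in electronic energy above the separated molecules at ωB97M-V/def2-TZVP//B3LYP-D3(BJ)/def2-SVP in the gas phase. And where does the step end? The ring closure comes with a -66.1 kcal/mol reaction energy in electronic energy between the separate, relaxed molecules of the two sides at ωB97M-V/def2-TZVP//B3LYP-D3(BJ)/def2-SVP in the gas phase.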